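At the reactant end of the path stands the open chain on the left of `CC[C-:2]([CH:7]=[CH2:1])[N+:3]#[C:4]C>>CC[C:2]1=[CH:7][CH2:1][C:4](C)=[N:3]1`. Its backbone runs through five atoms in the sequence C1, C7, C2, N3, C4. C1 is a terminal methylene carbon, double-bonded to C7, which carries one hydrogen. C2 bears the formal negative charge and an ethyl group, and it is joined to C7 and to N3. N3 bears the formal positive charge and links C2 to C4. C4 closes the chain and carries a methyl group. The two ends of this backbone are therefore C1 and C4.

On the right of the arrow stands `CC[C:2]1=[CH:7][CH2:1][C:4](C)=[N:3]1`, a neutral molecule with a five-membered ring. The ring atoms are C1, C7, C2, N3 and C4. One bond forms, C4-C1, and it joins the methylene carbon to the carbon that bears the methyl group. C2-C7 rises to a double bond, C7-C1 drops to a single bond, and N3-C4 drops from a triple to a double bond. C2-N3 is drawn as a single bond on both sides of the arrow. The ethyl group stays on C2, and the methyl group stays on C4. C1 ends up as a ring methylene group between C7 and C4.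

The step drawn here, read from left to right, is a 1,5-electrocyclisation of a C-vinyl nitrile ylide. The bond orders are of Wiberg's kind, in the IAO basis. What follows is electronic energy at B3LYP-D3(BJ)/def2-SVP in the gas phase wherever nothing else is named, with each barrier counted from the minimum at the reactant end of the path.

The atoms to watch along the path are C4 and C1. 2% into the stretch of the path in which the bonds change, the electronic energy at B3LYP-D3(BJ)/def2-SVP in the gas phase stands at 7.4 kcal/mol above the minimum at the reactant end of the path; C4-C1 is 2.82 Å long (bond order 0.14).

Where does the transition state lie? The transition state lies at 34% of the stretch of the path in which the bonds change. How long is C4-C1 at that transition state, and what is its bond order? 34% into the stretch of the path in which the bonds change, the electronic energy at B3LYP-D3(BJ)/def2-SVP in the gas phase stands at 11.7 kcal/mol above the minimum at the reactant end of the path; C4-C1 is 2.45 Å long (bond order 0.32). How high is the barrier? It comes out as an 11.7 kcal/mol barrier in electronic energy above the minimum at the reactant end of the path at B3LYP-D3(BJ)/def2-SVP in the gas phase, with a 9.0 kcal/mol barrier in electronic energy above the minimum at the reactant end of the path at ωB97M-V/def2-TZVP//B3LYP-D3(BJ)/def2-SVP in the gas phase standing beside it. How far has the bond change come at the transition state? Judged by how far the bond change has come at the transition state, 25% (under 40% early, over 60% late), the transition state is early; the per cent of the stretch says where it lies on the way, which is another measure.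

And C4-C1 itself: at which point of the stretch is its change half done? C4-C1 is half changed at 53% of the stretch of the path in which the bonds change. The path runs in one stage.

The bond to look at is C4-C1. 98% into the stretch of the path in which the bonds change, the electronic energy at B3LYP-D3(BJ)/def2-SVP in the gas phase stands at 30.9 kcal/mol below the minimum at the reactant end of the path; C4-C1 is 1.67 Å long (bond order 0.95). The point at 98% of that stretch is not the path's end: its energy stands 13.0 kcal/mol above the minimum at the product end of the path. The step as a whole has a -43.9 kcal/mol reaction energy in electronic energy between the minima at the two ends of the path at B3LYP-D3(BJ)/def2-SVP in the gas phase. B3LYP-D3(BJ)/def2-SVP puts this step's reaction energy too high: on the same geometries ωB97M-V/def2-TZVP gives -53.2 kcal/mol.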